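On seeing `CCOC(=O)/[CH:3]=[CH:2]/[CH2:7][B:8]1OCCO1>>CCOC(=O)[C@@H:3]([CH:2]=[CH2:7])[B:8]1OCCO1`, the forecaster thought of the boron atom above all. On the left B8 is bonded to C7, and on the right it is bonded to C3. The boron atom sits in a five-membered ring with two oxygen atoms, and the ester group stands on C3 on both sides of the arrow. Read off the drawing, B8-C7 breaks and B8-C3 forms, while C2-C3 drops to a single bond and C7-C2 rises to a double bond.

As drawn, from left to right, this step is a 1,3-borotropic shift of an allylboron compound.

What would set the height of the climb? The forecaster reasoned that boron would use its empty orbital to bridge both ends of the allyl unit at once. It argued that the two ring oxygens would donate their lone pairs into that same orbital. That donation should weaken the Lewis acidity on which a bridged shift depends, and it should push the barrier above that of a simple borane with three alkyl groups. The forecaster judged that the ester group on C3 would give some help, since it should stabilize the negative charge building there as boron arrives.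

What should the transition state look like? The forecaster pictured a compact bridged structure with boron roughly equidistant from C3 and C7. It expected two long partial bonds to boron. It concluded that the transition state would be central.

So how high is the climb? What follows is electronic energy at ωB97M-V/def2-TZVP on geometries from B3LYP-D3(BJ)/def2-SVP in the gas phase wherever nothing else is named, with each barrier counted from the minimum at the reactant end of the path. For this shift the calculation arrives at a barrier in electronic energy above the minimum at the reactant end of the path at ωB97M-V/def2-TZVP//B3LYP-D3(BJ)/def2-SVP in the gas phase that comes to 39.2 kcal/mol. The blind forecast of 39.0 kcal/mol for the barrier in electronic energy above the minimum at the reactant end of the path at ωB97M-V/def2-TZVP//B3LYP-D3(BJ)/def2-SVP in the gas phase was 0.2 kcal/mol too low, which counts as a hit.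

Where does the path end, and what kind of path is it? The same shift closes with a reaction energy of 3.5 kcal/mol in electronic energy between the minima at the two ends of the path at ωB97M-V/def2-TZVP//B3LYP-D3(BJ)/def2-SVP in the gas phase. The path runs in one stage.

How long are the two bonds to boron at the top of the climb? Boron's old bond runs from a B8-C7 distance of 1.58 Å at the reactant end of the path to a B8-C7 distance of 1.89 Å at the transition state. The forecast of 2.16 Å for B8-C7 was 0.27 Å too long. For the new bond the calculation has a B8-C3 distance of 1.58 Å at the product end of the path, and on the way there a B8-C3 distance of 1.89 Å at the transition state. The forecast of 2.10 Å for B8-C3 was 0.21 Å too long. Set side by side, B8-C3 at the transition state, 1.89 Å, and B8-C7, 1.89 Å, are about the same.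

How far have the bonds come at that point? Charges are IAO charges and bond orders are Wiberg bond orders in the IAO basis, at B3LYP-D3(BJ)/def2-SVP. The optimised structure has B8-C3 with a bond order of 0.44 at the transition state and B8-C7 with a bond order of 0.45. Along the allyl chain stand C7-C2 with a bond order of 1.33 and C2-C3 with a bond order of 1.20. Measured against the two ends of the path, B8-C3 stands at 47% of its change in bond order, and B8-C7 stands at 53% of its change in bond order. The two forming and breaking bonds have made 50% of their change in bond order on average. The blind forecast that the transition state would be central holds: this is a central transition state.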